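`CC(=O)N(C)[C:2]1=[C:5](C(F)(F)F)[N:9](C)[C:3](=[O:8])[C:4]1=O>>CC(=O)N(C)[C:2](/[C:5](C(F)(F)F)=[N:9]/C)=[C:4]=O.[C-:3]#[O+:8]`

`CCO[C:2]1=[C:5](C(F)(F)F)[N:9](C)[C:3](=[O:8])[C:4]1=O>>CCO[C:2](/[C:5](C(F)(F)F)=[N:9]/C)=[C:4]=O.[C-:3]#[O+:8]`

Each of the two reactions drawn here, read from left to right, is a loss of carbon monoxide from a pyrrole-2,3-dione to an imidoylketene.

The single change between the two structures is the group on C2: the acetyl(methyl)amino member carries an acetyl(methyl)amino group there, bound through its nitrogen, and the ethoxy member carries an ethoxy group, bound through its oxygen. The rest of the two drawings is the same. Each reactant is built on a five-membered ring of four carbons and one nitrogen. Its atoms run C2, C5, N9, C3, C4 and back to C2. C2 and C5 share the ring's carbon-carbon double bond, C5 bears a trifluoromethyl group, N9 bears a methyl group, C3 is an amide carbonyl carbon with its oxygen O8, and C4 is a ketone carbon. Two bonds break in each reaction, N9-C3 and C3-C4, and no new bond forms between atoms that were apart. C3 is thereby cut out of the ring and leaves with O8 as carbon monoxide. In the open chain that remains, N9-C5 rises to a double bond, C2-C5 drops to a single bond, and C4-C2 rises to a double bond; in the carbon monoxide, C3-O8 rises to a triple bond. The organic product is a ketene, with C4 as its carbonyl carbon, joined through C2 to an imine carbon C5 that still bears the trifluoromethyl group. The varied group stays on C2, an atom that neither gains nor loses a neighbour. C2 is bonded directly to C4, which loses C3-C4, and the group therefore sits next to an atom that loses a bond.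

Electronic energy and the gas phase apply to every barrier here; a barrier means, for both members, the height above the reactant at its lowest located minimum; no lower barrier is named where the two lie within 1.0 kcal/mol; no structure is optimised anew for either level: the geometries are those of B3LYP-D3(BJ)/def2-SVP.

The acetyl(methyl)amino member's barrier stands at 49.8 kcal/mol and the ethoxy member's at 52.9 kcal/mol at B3LYP-D3(BJ)/def2-SVP; the acetyl(methyl)amino member's is the lower by 3.1 kcal/mol.

At ωB97M-V/def2-TZVP, the acetyl(methyl)amino member has a barrier of 47.1 kcal/mol and the ethoxy member one of 50.2 kcal/mol; the acetyl(methyl)amino member's is the lower by 3.1 kcal/mol.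

Going from B3LYP-D3(BJ)/def2-SVP to ωB97M-V/def2-TZVP, the barrier of the acetyl(methyl)amino member moves by -2.7 kcal/mol, that of the ethoxy member by -2.7 kcal/mol: taken as the ethoxy member's barrier less the acetyl(methyl)amino member's, the gap is +3.1 kcal/mol before the change and after, the same to the tenth.

Across 218 counted pairs of 155 reactions in this class, the same change of level moves a barrier by 2.7 kcal/mol in the median and a pair's gap by 0.4 kcal/mol, sizes without sign; eight of ten gaps move by 1.0 kcal/mol or less; counted over the 152 pairs whose gap is called at B3LYP-D3(BJ)/def2-SVP: the same order at ωB97M-V/def2-TZVP in 131, the other order in none, too close to call in 21; this pair is among those counted.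

Where a further pair of the class comes in, the gap at ωB97M-V/def2-TZVP is usually found within 1.0 kcal/mol of the gap at B3LYP-D3(BJ)/def2-SVP; a barrier by itself moves by 2.7 kcal/mol in the median, at least twice as far as a gap (0.4 kcal/mol); these numbers are on the change of level alone, not on how true either level is.

This pair's own move of the gap, 0.0 kcal/mol, lies within the 1.0 kcal/mol that covers eight cases of ten; the pair's order holds: the acetyl(methyl)amino member has the lower barrier at B3LYP-D3(BJ)/def2-SVP and at ωB97M-V/def2-TZVP.

How often such an estimate holds was counted on some computed cases of the class; for further cases it may hold less often.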